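`C[C@H:5]1[C:2](=[O:3])[CH2:7][CH:4]=[C:8]1Br>>C/[CH:5]=[C:8](\Br)[CH:4]=[CH2:7].[C-:2]#[O+:3]`

`C[C@H:5]1[C:2](=[O:3])[CH2:7][CH:4]=[C:8]1c1ccc(Cl)cc1>>C/[CH:5]=[C:8](\c1ccc(Cl)cc1)[CH:4]=[CH2:7].[C-:2]#[O+:3]`

One class holds both reactions shown: taken from left to right as drawn, either one is a cheletropic loss of carbon monoxide from a cyclic ketone to a diene.

One thing separates the two structures: the bromo member carries a bromine atom where the 4-chlorophenyl member carries a 4-chlorophenyl ring. On the left-hand side of each reaction stands one molecule, a five-membered cyclic ketone. Its ring runs through C5, C2, C7, C4 and C8 and closes back on C5, with the carbonyl at C2-O3 and the ring double bond at C8-C4. On the right-hand side stand two molecules, an open-chain diene and carbon monoxide. For both members, two bonds break: C5-C2 and C7-C2. C2 is then bonded to O3 alone, and C2-O3 is drawn as a triple bond. In the diene, C5-C8 rises to a double bond, C4-C7 rises to a double bond, and C8-C4 drops to a single bond. The changed group sits on C8 on both sides, so it stands directly on an atom whose bonds change, and next to C5, which loses its bond to C2. In the 4-chlorophenyl member, the chlorine stands further off, at the ring position opposite the carbon attached to C8.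

Gas phase and electronic energy are common to the four reaction energies; the same structures, those optimised at B3LYP-D3(BJ)/def2-SVP, are used at both levels; lower means further towards the negative; at 1.0 kcal/mol or less apart, two reaction energies are too close to call; for both members the reaction energy is taken between the separate, relaxed molecules of the two sides, right-hand side less left-hand side.

At B3LYP/def2-SVP the bromo member shows a reaction energy of 23.4 kcal/mol, the 4-chlorophenyl member one of 27.1 kcal/mol, so that the bromo member lies 3.7 kcal/mol lower.

The bromo member's reaction energy at B3LYP-D3(BJ)/def2-SVP amounts to 27.3 kcal/mol, the 4-chlorophenyl member's to 30.5 kcal/mol; the bromo member's reaction energy is the lower of the two, by 3.2 kcal/mol.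

Subtracting the bromo member's reaction energy from the 4-chlorophenyl member's gives the energy of a formal exchange: the 4-chlorophenyl member's reaction forwards, the bromo member's backwards.

On going from B3LYP/def2-SVP to B3LYP-D3(BJ)/def2-SVP the reaction energy of the bromo member shifts by +3.9 kcal/mol, the one of the 4-chlorophenyl member by +3.4 kcal/mol: the difference goes from +3.7 kcal/mol to +3.2 kcal/mol, a change of 0.5 kcal/mol.

From 264 reactions of this class 320 pairs were formed and counted: one reaction energy shifts by 3.9 kcal/mol and a pair's difference by 0.2 kcal/mol (median sizes); in eight pairs out of ten the difference changes by 0.4 kcal/mol at most; ranking is possible at B3LYP/def2-SVP for 192 pairs: at B3LYP-D3(BJ)/def2-SVP the ranking comes out the same in 178, opposite in none, too close to call in 14; this pair was itself counted for the class.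

For a pair of the class that was not counted, the difference at B3LYP/def2-SVP is kept as the estimate at B3LYP-D3(BJ)/def2-SVP, with 0.4 kcal/mol either way covering eight cases out of ten; the ranking is kept in 178 of 192 ranked pairs; for a single reaction energy the median shift is 3.9 kcal/mol: at least twice a difference's 0.2 kcal/mol; whether either level is right in itself, these counts do not say.

For this pair the rule is off by 0.5 kcal/mol, a miss outside the 0.4 kcal/mol that covers eight pairs in ten; at B3LYP/def2-SVP as at B3LYP-D3(BJ)/def2-SVP, the lower reaction energy belongs to the bromo member.

How often such an estimate holds was counted on some computed cases of the class; for further cases it may hold less often.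

With the geometries unchanged, a better level, ωB97M-V/def2-TZVP, gives reaction energies of +23.2 kcal/mol for the bromo member and +25.1 kcal/mol for the 4-chlorophenyl member.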